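Start with what the drawing can vouch for. In `Brc1ccc([C:8]#[N+:5][S-:9])cc1` a bromophenyl ring sits on C8. C8 is triply bonded to N5, N5 carries the formal positive charge, and S9, bonded to N5, carries the formal negative charge. In `C[C:7]#[C:6]Br` a methyl group sits on C7, a bromine sits on C6, and these two carbons share the triple bond.

Two pairings are open, and in each of them two new bonds form. On the bromo-bearing carbon at sulfur path, `Brc1ccc([C:8]#[N+:5][S-:9])cc1.C[C:7]#[C:6]Br>>C[c:7]1[c:8](-c2ccc(Br)cc2)[n:5][s:9][c:6]1Br`, C8-C7 forms and S9-C6 forms, placing the bromine on the carbon beside sulfur. On the bromo-bearing carbon at carbon path, `Brc1ccc([C:8]#[N+:5][S-:9])cc1.C[C:7]#[C:6]Br>>C[c:7]1[s:9][n:5][c:8](-c2ccc(Br)cc2)[c:6]1Br`, C8-C6 forms and S9-C7 forms, placing the methyl group on the carbon beside sulfur and the bromine on the carbon beside the ring-bearing C8. Each product, `Cc1c(-c2ccc(Br)cc2)nsc1Br` and `Cc1snc(-c2ccc(Br)cc2)c1Br`, holds a five-membered ring.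

Can the drawing alone judge between the two pairings? It shows atoms and groups, and it holds no energies. A sceptic wants the measure of bond change named at the outset: the bond orders are of Wiberg's kind, in the IAO basis, at B3LYP-D3(BJ)/def2-SVP. What has to be known next? At each transition state, has one new bond gone out in front of the other? Which path has the smaller barrier? And what, if anything, distinguishes the two transition states?

Take the bromo-bearing carbon at sulfur path. In the computed structure, C8-C7 has made 16% of its change in bond order at the transition state of the bromo-bearing carbon at sulfur path, and S9-C6 has made 21% of its change in bond order. Do those two shares mark one bond as out in front? S9-C6 and C8-C7 are about equally far along at the transition state of the bromo-bearing carbon at sulfur path.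

The same questions go to the bromo-bearing carbon at carbon path, where the partners of C8 and S9 are swapped. Here C8-C6 has made 17% of its change in bond order at the transition state of the bromo-bearing carbon at carbon path, and S9-C7 has made 19% of its change in bond order. Is either bond out in front on this path? S9-C7 and C8-C6 are about equally far along at the transition state of the bromo-bearing carbon at carbon path.

Now the energies, and first the terms on which they stand. What follows is electronic energy at ωB97M-V/def2-TZVP on geometries from B3LYP-D3(BJ)/def2-SVP in the gas phase wherever nothing else is named, with each barrier counted from the separated molecules. How high is each barrier? In the calculation, going from the bromo-bearing carbon at sulfur path to the bromo-bearing carbon at carbon path lowers the barrier in electronic energy above the separated molecules at ωB97M-V/def2-TZVP//B3LYP-D3(BJ)/def2-SVP in the gas phase by 2.0 kcal/mol, from 14.5 kcal/mol to 12.5 kcal/mol. With both numbers in hand, the bromo-bearing carbon at carbon path is favoured over the bromo-bearing carbon at sulfur path, of the paths computed.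

What distinguishes the two transition states? One question at a time, beginning with the distance the forming bonds have travelled. The mean share of their change in bond order that the two forming bonds have made at the transition state of the bromo-bearing carbon at sulfur path, 18%, and that at the transition state of the bromo-bearing carbon at carbon path, 18%, are about the same. And how evenly do the two new bonds share that progress? The synchronicity at the transition state of the bromo-bearing carbon at carbon path, 0.94, is larger than that at the transition state of the bromo-bearing carbon at sulfur path, 0.87. Where on the reaction coordinate do the saddle points stand? The transition state is early in both paths.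

What of the two products, measured against the same starting molecules? The reaction energy in electronic energy between the separate, relaxed molecules of the two sides at ωB97M-V/def2-TZVP//B3LYP-D3(BJ)/def2-SVP in the gas phase on the bromo-bearing carbon at sulfur path, -88.0 kcal/mol, is higher than that on the bromo-bearing carbon at carbon path, -89.8 kcal/mol.

One check remains for the sceptic: how do the two barriers look on the method used for the geometries? The barrier in electronic energy above the separated molecules at B3LYP-D3(BJ)/def2-SVP in the gas phase on the bromo-bearing carbon at sulfur path, 11.0 kcal/mol, is higher than that on the bromo-bearing carbon at carbon path, 9.0 kcal/mol.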